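The question is how high the barrier of this step is, and which numbers can stand for one and the same saddle point.

The bonds that have to be made and broken stand in the reaction as drawn, `CO[C:2](=[CH2:7])[CH2:4][O:9][C:1](C(F)(F)F)=[NH:6]>>CO[C:2]([CH2:7][NH:6][C:1](C(F)(F)F)=[O:9])=[CH2:4]`: N6-C7 forms and O9-C4 breaks. In the same step C1-O9 rises to a double bond, C4-C2 rises to a double bond, N6-C1 drops to a single bond and C2-C7 drops to a single bond. The trifluoromethyl group stays on C1 and the methoxy group stays on C2. As drawn, from left to right, this step is a [3,3]-sigmatropic rearrangement of an allylic imidate to an amide (the Overman type). At the transition state the reacting atoms form a ring of six atoms, a chair: N6, C1, O9, C4, C2 and C7.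

There is one saddle point, so how high does it stand? What happens to the number on going from one kind of energy to the next? From which minimum does the count start? And where does the path end?

The level is ωB97M-V/def2-TZVP//B3LYP-D3(BJ)/def2-SVP in the gas phase and the energies are given in electronic energy, unless something else is named; a barrier is counted from the reactant at its lowest located minimum. For this step the calculation finds a barrier of 41.9 kcal/mol in electronic energy above the reactant at its lowest located minimum at ωB97M-V/def2-TZVP//B3LYP-D3(BJ)/def2-SVP in the gas phase.

Zero-point energy is the next kind of energy to take in. The step then shows a barrier of 40.5 kcal/mol in electronic energy with zero-point energy above the reactant at its lowest located minimum at ωB97M-V/def2-TZVP//B3LYP-D3(BJ)/def2-SVP in the gas phase. Going from electronic energy to electronic energy with zero-point energy at B3LYP-D3(BJ)/def2-SVP in the gas phase lowers the barrier, counted from the reactant at its lowest located minimum, by 1.4 kcal/mol.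

The next kind of energy brings a barrier of 40.0 kcal/mol in enthalpy above the reactant at its lowest located minimum at ωB97M-V/def2-TZVP//B3LYP-D3(BJ)/def2-SVP in the gas phase. Going from electronic energy to enthalpy at B3LYP-D3(BJ)/def2-SVP in the gas phase lowers the barrier, counted from the reactant at its lowest located minimum, by 1.8 kcal/mol.

Free energy follows, first in its harmonic form. The saddle point then carries a barrier of 42.2 kcal/mol in free energy (harmonic, 1 atm) above the reactant at its lowest located minimum at ωB97M-V/def2-TZVP//B3LYP-D3(BJ)/def2-SVP in the gas phase. Going from electronic energy to free energy (harmonic, 1 atm) at B3LYP-D3(BJ)/def2-SVP in the gas phase moves the barrier, counted from the reactant at its lowest located minimum, by 0.4 kcal/mol, which counts as about the same.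

The treatment of the low modes is the next thing to vary. That variant gives a barrier of 41.5 kcal/mol in free energy (low modes after Grimme, 1 atm) above the reactant at its lowest located minimum at ωB97M-V/def2-TZVP//B3LYP-D3(BJ)/def2-SVP in the gas phase.

A standard state names the pressure or the concentration at which each species of a free energy is taken, and for a dissolved substance that reference is a concentration. Both forms of the free energy can be restated for such a reference. The harmonic variant comes to a barrier of 42.2 kcal/mol in free energy (harmonic, 1 M) above the reactant at its lowest located minimum at ωB97M-V/def2-TZVP//B3LYP-D3(BJ)/def2-SVP in the gas phase. The variant with the low modes comes to a barrier of 41.5 kcal/mol in free energy (low modes after Grimme, 1 M) above the reactant at its lowest located minimum at ωB97M-V/def2-TZVP//B3LYP-D3(BJ)/def2-SVP in the gas phase. Going from electronic energy to free energy (low modes after Grimme, 1 M) at B3LYP-D3(BJ)/def2-SVP in the gas phase moves the barrier, counted from the reactant at its lowest located minimum, by 0.4 kcal/mol, which counts as about the same.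

Now the starting point. The reactant here is one molecule, and so far every barrier began at the reactant at its lowest located minimum. The path through this saddle point has a minimum of its own at its reactant end. That starting point carries a barrier of 41.4 kcal/mol in electronic energy above the minimum at the reactant end of the path at ωB97M-V/def2-TZVP//B3LYP-D3(BJ)/def2-SVP in the gas phase.

The path ends at `[CH2:4]=[C:2]([CH2:7][NH:6][C:1](=[O:9])C(F)(F)F)OC`, where nitrogen N6 is bonded to C7 and oxygen O9 is left on C1 alone. One entry for this ending is a -15.0 kcal/mol reaction energy in electronic energy between the minima at the two ends of the path at B3LYP-D3(BJ)/def2-SVP in the gas phase. The other is a -12.2 kcal/mol reaction energy in electronic energy between the minima at the two ends of the path at ωB97M-V/def2-TZVP//B3LYP-D3(BJ)/def2-SVP in the gas phase.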